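`C/[N:7]=[N+:4](\C)[N-:2]C(=O)C(F)(F)F.C[C:1]#[C:9]C>>C[N:7]1[N:4](C)[N:2](C(=O)C(F)(F)F)[C:9](C)=[C:1]1C`

`COC(=O)[N-:2]/[N+:4](C)=[N:7]/C.C[C:1]#[C:9]C>>COC(=O)[N:2]1[N:4](C)[N:7](C)[C:1](C)=[C:9]1C`

Read from left to right, both reactions drawn here are of one class: each is a 1,3-dipolar cycloaddition of an azimine to an alkyne.

The alkyne is the same in both reactions: four carbons in a line, with the triple bond between C1 and C9 and a methyl group on each of those two atoms. The backbone of the azimine is the same too: a chain of three nitrogens, N7, N4 and N2. N7 carries a methyl group and is drawn with a double bond to N4. N4 carries a methyl group of its own and the positive charge. N2 ends the chain and carries the negative charge.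

The alkyne adds across the two ends of that chain. N7-C1 forms at one end and N2-C9 at the other, so two new bonds tie the chain to the alkyne. N7-N4 drops to a single bond, and C1-C9 drops to a double bond. No bond breaks.

The one group that differs sits on N2, an atom that gains a bond in the reaction, and it is attached there directly through its carbonyl carbon. In the trifluoroacetyl member that carbonyl carbon carries a trifluoromethyl group; in the methoxycarbonyl member it carries a methoxy group.

Each product is a neutral ring of five atoms, N7, N4, N2, C9 and C1, with a methyl group on each of N7, N4, C1 and C9. The changed group stays on N2 in the ring.

Which barrier is the lower is said only for gaps over 1.0 kcal/mol; the level and the medium stay the same throughout: B3LYP-D3(BJ)/def2-SVP, in the gas phase; one set of geometries, from B3LYP-D3(BJ)/def2-SVP, serves both kinds of energy, and the harmonic frequencies come from there too; the two barriers have the same kind of zero: the separated molecules; 298.15 K and 1 atm, ideal gas, are the conditions of the free energies; the free energy, unlike the electronic energy, counts that two separate molecules give up free motion to reach one saddle point.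

The trifluoroacetyl member comes to a barrier of 7.5 kcal/mol in electronic energy, the methoxycarbonyl member to one of 9.7 kcal/mol; the gap is 2.2 kcal/mol, and the lower barrier is the trifluoroacetyl member's.

The trifluoroacetyl member's barrier stands at 22.5 kcal/mol and the methoxycarbonyl member's at 24.5 kcal/mol in free energy; between the two lies a gap of 2.0 kcal/mol, the trifluoroacetyl member being the lower.

Going from electronic energy to free energy, the barrier of the trifluoroacetyl member moves by +15.0 kcal/mol, that of the methoxycarbonyl member by +14.8 kcal/mol; taken as the methoxycarbonyl member's barrier less the trifluoroacetyl member's, the gap is +2.2 kcal/mol in electronic energy and +2.0 kcal/mol in free energy, a move of 0.2 kcal/mol.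

For the 532 pairs counted in this class, which 359 reactions make up, the median size of a barrier's move is 13.1 kcal/mol, that of a gap's move 0.5 kcal/mol; 1.0 kcal/mol or less is the move of eight gaps in ten; the order that is called in electronic energy, in 355 pairs, stands in free energy in 315, is turned round in 1 and is too close to call in 39; this pair is among those counted.

If a further pair of this class is in question, carry the gap over from electronic energy to free energy unchanged and allow 1.0 kcal/mol, which covers eight cases of ten; a single barrier is another matter: its median move, 13.1 kcal/mol, is at least twice the gap's, 0.5 kcal/mol; these numbers leave aside how near the harmonic treatment comes to the truth.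

Worked on this pair: a move of 0.2 kcal/mol, within the allowance of 1.0 kcal/mol; the order of the two holds, with the trifluoroacetyl member the lower in electronic energy as in free energy.

How often such an estimate holds was counted on some computed cases of the class; for further cases it may hold less often.

Outside that comparison, on the same geometries, the more reliable ωB97M-V/def2-TZVP gives electronic barriers of 14.2 kcal/mol for the trifluoroacetyl member and 16.7 kcal/mol for the methoxycarbonyl member.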